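`CC(C)O/C=[C:7]1\[CH2:1][C:4](=O)[O:5]1`

The bonds C1-C7, C4-O5, C1-C4 and O5-C7 are the four to read in `CC(C)O/C=[C:7]1\[CH2:1][C:4](=O)[O:5]1>>CC(C)OC=[C:7]=[O:5].O=[C:4]=[CH2:1]`. The step drawn here, read from left to right, is a [2+2] cycloreversion of a 4-alkylidene beta-lactone to two ketenes.

The reactant, `CC(C)O/C=[C:7]1\[CH2:1][C:4](=O)[O:5]1`, has a four-membered ring made of C1, C4, O5 and C7. Its four ring bonds, running from C7 to C1, from C1 to C4, from C4 to O5 and from O5 back to C7, are the four bonds named at the outset. C1 is a methylene carbon, with two hydrogens and with ring bonds to C4 and C7. C4 is the carbonyl carbon of the lactone, doubly bonded to its oxygen outside the ring and singly bonded to C1 and O5. O5 is the ring oxygen, bound to C4 and C7. C7 carries the exocyclic carbon-carbon double bond. The other carbon of that double bond bears one hydrogen and an isopropoxy group, attached through its oxygen.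

Two bonds break: C1-C7 and C4-O5. These two lie opposite each other in the ring and share no atom. The remaining two ring bonds stay in place as links between their atoms: C1-C4 rises to a double bond, and O5-C7 rises to a double bond. The ring is gone from the products. In `[CH2:1]=[C:4]=O`, the new double bond joins the methylene carbon C1 to C4, which now bears two double bonds, one to C1 and one to its carbonyl oxygen. In `CC(C)OC=[C:7]=[O:5]`, C7 now bears two double bonds, a new one to O5 and the one to the carbon with the isopropoxy group.

Both barriers count from the reactant at its lowest located minimum, at B3LYP-D3(BJ)/def2-SVP in the gas phase, with geometries and harmonic frequencies of that level; in this class one molecule passes through the saddle point. Added here is the change in zero-point energy, the energy that a molecule's vibrations keep even at absolute zero. In electronic energy 49.3 kcal/mol, with zero-point energy 46.4 kcal/mol: this reaction's correction comes to -2.9 kcal/mol. Over 55 counted reactions of the class: a median of -2.8 kcal/mol, -3.1 kcal/mol to -2.6 kcal/mol for four in five. Among these reactions a correction of -2.8 kcal/mol brought the electronic barrier to the one with zero-point energy, within a margin of 0.3 kcal/mol, in at least four cases in five. 49.3 kcal/mol less 2.8 kcal/mol leaves 46.5 kcal/mol; computed: 46.4 kcal/mol; the gap, 0.1 kcal/mol, lies inside the margin.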